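`N#CC[N:4]=[N+:6]=[N-:5].C[C:1](C)=[CH2:3]>>C[C:1]1(C)[N:4](CC#N)[N:6]=[N:5][CH2:3]1`

`N#CC[N:4]=[N+:6]=[N-:5].C[C:1](C1CC1)=[CH2:3]>>C[C@:1]1(C2CC2)[N:4](CC#N)[N:6]=[N:5][CH2:3]1`

As drawn, from left to right, either reaction is a 1,3-dipolar cycloaddition of an azide to an alkene.

One group separates the two drawings: on C1 of the alkene, the methyl member has a methyl group where the cyclopropyl member has a cyclopropyl ring. Everything else is shared. Each alkene keeps one further methyl group on C1, and its other end, C3, is a bare methylene carbon. The other molecule is the same in both reactions, cyanomethyl azide: a chain of three nitrogens, N4, N6 and N5, with the cyanomethyl group on N4, a formal positive charge on N6 and a formal negative charge on N5. Two bonds form, N4-C1 and N5-C3, and they join the ends of the azide to the two alkene carbons. No bond breaks. C1-C3 drops to a single bond, and N4-N6 drops to a single bond. The changed group sits directly on C1, an atom that gains a bond to N4. Each product is a five-membered ring of C1, N4, N6, N5 and C3, with a double bond between N6 and N5 and the cyanomethyl group on N4. In the methyl member's product C1 bears two methyl groups; in the cyclopropyl member's product C1 bears a methyl group and a cyclopropyl ring and is a stereocentre, drawn as one enantiomer.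

Which barrier is the lower is said only for gaps over 1.0 kcal/mol; the level and the medium stay the same throughout: B3LYP-D3(BJ)/def2-SVP, in the gas phase; for either member a barrier is the height above the separated molecules; one set of geometries, from B3LYP-D3(BJ)/def2-SVP, serves both kinds of energy, and the harmonic frequencies come from there too; to get the zero-point-corrected energy, the harmonic vibrations' zero-point energy is added to the electronic energy.

The barriers in electronic energy are 12.2 kcal/mol for the methyl member and 10.2 kcal/mol for the cyclopropyl member; the gap is 2.0 kcal/mol, and the lower barrier is the cyclopropyl member's.

For the methyl member the barrier in the zero-point-corrected energy is 13.3 kcal/mol, for the cyclopropyl member it is 11.3 kcal/mol; the gap is 2.0 kcal/mol, and the lower barrier is the cyclopropyl member's.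

The barriers move by +1.1 kcal/mol for the methyl member and by +1.1 kcal/mol for the cyclopropyl member between electronic energy and the zero-point-corrected energy: taken as the cyclopropyl member's barrier less the methyl member's, the gap is -2.0 kcal/mol before the change and after, the same to the tenth.

Over 837 counted pairs, made of 758 reactions of this class, a gap moves by 0.1 kcal/mol in the median where a barrier moves by 1.2 kcal/mol (sizes alone), and by 0.2 kcal/mol or less in eight pairs of ten; taken over the 487 pairs whose gap is called in electronic energy: the same order in the zero-point-corrected energy in 466, the other order in none, too close to call in 21; this pair is one of those counted.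

Turning to a further pair of the class, the gap in the zero-point-corrected energy is usually found within 0.2 kcal/mol of the gap in electronic energy; a barrier by itself moves by 1.2 kcal/mol in the median, at least twice as far as a gap (0.1 kcal/mol); how true the harmonic treatment is lies outside these numbers.

For this pair the gap's move is 0.0 kcal/mol: within the 0.2 kcal/mol that covers eight cases of ten; the cyclopropyl member has the lower barrier in electronic energy and in the zero-point-corrected energy alike: the order holds.

How often such an estimate holds was counted on some computed cases of the class; for further cases it may hold less often.

Outside that comparison, on the same geometries, the more reliable ωB97M-V/def2-TZVP gives electronic barriers of 18.9 kcal/mol for the methyl member and 17.3 kcal/mol for the cyclopropyl member.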